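A: Here is the step from the reactant end of the path, as drawn: `C[S@@:2](=[O:6])[C@:7](C)(c1ccc([N+](=O)[O-])cc1)[CH3:5]>>C[S:2][OH:6].C[C:7](c1ccc([N+](=O)[O-])cc1)=[CH2:5]`.

B: Read the left side for me. What is attached to what?

A: S2 carries a methyl group, O6 and C7. C7 carries S2, a methyl group, a nitrophenyl ring and C5. C5 is a second methyl group, with H5 as one of its three hydrogens.

B: And the right side?

A: Two molecules. In one, S2 keeps its methyl group and O6, S2-O6 drops to a single bond, and O6 now carries the former H5. In the other, C7 keeps its ring and its methyl group, and C5-C7 rises to a double bond.

B: Which bonds have to change as drawn?

A: H5-O6 forms, H5-C5 breaks and C7-S2 breaks. That makes one bond formed and two broken. C7 has no hydrogen of its own, so the hydrogen that reaches O6 comes from C5. Read along the atoms: O6, S2, C7, C5, H5. The forming bond joins the two ends of that chain.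

B: The step drawn here, read from left to right, is a sulfoxide syn elimination.

A: Before we walk it, the conventions. Energies are given in electronic energy at B3LYP-D3(BJ)/def2-SVP in the gas phase and a barrier is counted from the minimum at the reactant end of the path, unless something else is named. Bond orders are Wiberg bond orders in the IAO basis.

B: Then walk the path. Look at H5, at O6 and at C7-S2. Where do they stand?

A: At 24% of the stretch of the path in which the bonds change, the electronic energy at B3LYP-D3(BJ)/def2-SVP in the gas phase is 8.1 kcal/mol above the minimum at the reactant end of the path, with H5-O6 at 1.99 Å (bond order 0.06), H5-C5 at 1.11 Å (0.89), C7-S2 at 2.16 Å (0.62).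

B: Where does the transition state lie?

A: 68% of the stretch of the path in which the bonds change lies before the transition state.

B: What do H5-O6, H5-C5 and C7-S2 show at that point?

A: At 68% of the stretch of the path in which the bonds change, the electronic energy at B3LYP-D3(BJ)/def2-SVP in the gas phase is 18.8 kcal/mol above the minimum at the reactant end of the path, with H5-O6 at 1.32 Å (bond order 0.37), H5-C5 at 1.29 Å (0.52), C7-S2 at 2.62 Å (0.28).

B: How far have the three bonds come there, going by bond order?

A: The three forming and breaking bonds have made 52% of their change in bond order at the transition state, on average: by that measure (under 40% early, over 60% late) it is central; where it lies on the way, in per cent of the stretch, is another measure.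

B: How high is that saddle point?

A: The calculation gives a barrier of 18.8 kcal/mol in electronic energy above the minimum at the reactant end of the path at B3LYP-D3(BJ)/def2-SVP in the gas phase. Beside it stands a barrier of 33.9 kcal/mol in electronic energy above the minimum at the reactant end of the path at ωB97M-V/def2-TZVP//B3LYP-D3(BJ)/def2-SVP in the gas phase.

B: Do H5-C5 and H5-O6 change together or one after the other?

A: Along the path H5-C5 and H5-O6 change together. H5-C5 and H5-O6 are about equally far along at the transition state. Along the path the bonds change in one stage.

B: Where do H5, O6 and S2 stand on the far side of the transition state?

A: At 97% of the stretch of the path in which the bonds change, the electronic energy at B3LYP-D3(BJ)/def2-SVP in the gas phase is 6.2 kcal/mol above the minimum at the reactant end of the path, with H5-O6 at 0.99 Å (bond order 0.78), H5-C5 at 1.86 Å (0.08), C7-S2 at 2.86 Å (0.06). From the point at 97% of that stretch the energy has 4.7 kcal/mol yet to fall to the minimum at the product end of the path. The step comes out with a 1.5 kcal/mol reaction energy in electronic energy between the minima at the two ends of the path at B3LYP-D3(BJ)/def2-SVP in the gas phase. The def2-SVP basis is too small for the bonds of oxidised sulfur. This step's reaction energy is better taken from ωB97M-V/def2-TZVP, which on the same geometries gives +10.2 kcal/mol.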